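Which bonds change in the step drawn below, and what barrier does the calculation give for it? In `[N-:7]=[N+:5]=[O:3].COC(=O)[C:8]1=[CH:2]C(=O)C=CC1=O>>COC(=O)[C@@:8]12C(=O)C=CC(=O)[C@@H:2]1[O:3][N:5]=[N:7]2`, C8 carries the methyl ester group and a ring ketone carbonyl, and its double-bond partner C2 carries one hydrogen and the other ring ketone carbonyl. The step drawn here, read from left to right, is a 1,3-dipolar cycloaddition of nitrous oxide to an alkene.

The alkene partner is a six-membered ring with its two ketone carbonyls opposite each other and two carbon-carbon double bonds; the ester group stands on the ring double bond that reacts. Nitrous oxide is a chain of three atoms, with a negative formal charge on the terminal N7, a positive formal charge on the central N5, and O3 at the other end. Two bonds form: O3-C2, at the carbon that bears the hydrogen, and N7-C8, at the carbon that bears the ester group. C2-C8 drops to a single bond, and O3-N5 drops to a single bond. At the saddle point the reacting atoms form a ring of five atoms, and the ester carbonyl is s-cis, its oxygen on the same side of its bond to C8 as the double bond C2-C8. New in the product is a five-membered ring of two carbons, two nitrogens and one oxygen, fused to the six-membered ring. C8 now has four neighbours other than hydrogen, C2 bears O3 beside its hydrogen, and N5 and N7 carry no formal charge.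

Barriers from the separated molecules, in electronic energy, in the gas phase, on geometries optimised at B3LYP-D3(BJ)/def2-SVP. 26.1 kcal/mol at B3LYP-D3(BJ)/def2-SVP, 30.2 kcal/mol at B3LYP-D3(BJ)/def2-TZVP: this step's barrier moves by +4.1 kcal/mol between the two. Among the 79 steps of its class computed alike the median move is +3.5 kcal/mol; between +3.0 kcal/mol and +4.1 kcal/mol lie eight of ten: this step lies at the upper edge of that span. What carries over to a next step computed alike is the barrier at B3LYP-D3(BJ)/def2-SVP plus the class's median, with an allowance of 0.6 kcal/mol, as an estimate of the barrier at B3LYP-D3(BJ)/def2-TZVP: the sum lay that near in eight of ten or more of the steps counted. If nothing is added, this step's barrier at B3LYP-D3(BJ)/def2-SVP is 4.1 kcal/mol off the one at B3LYP-D3(BJ)/def2-TZVP; the class's median added gives a sum of 29.6 kcal/mol, 0.6 kcal/mol away: within the allowance. This step belongs to the 79 steps counted.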